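What sits on the reacting atoms? The reaction joins `C[C:1]#[N+:6][CH2-:9]` and `C[C:2](C)=[CH:4]C(F)(F)F`. In the molecule with nitrogen, C1 carries a methyl group and is triply bonded to N6, which has a formal positive charge. N6 is joined to C9, a methylene end with a formal negative charge. In the fluorinated molecule, C2 and C4 share a double bond. C2 carries two methyl groups, and C4 carries one hydrogen and the trifluoromethyl group.

Which bonds can form? C1 and C9 are the two ends of the chain, C2 and C4 are the two carbons of the double bond, and there are two ways to match them. On the path named methyl-bearing carbon at unsubstituted carbon, drawn as `C[C:1]#[N+:6][CH2-:9].C[C:2](C)=[CH:4]C(F)(F)F>>C[C:1]1=[N:6][CH2:9][C:2](C)(C)[C@@H:4]1C(F)(F)F`, C1-C4 and C9-C2 form. On the path named methyl-bearing carbon at substituted carbon, drawn as `C[C:1]#[N+:6][CH2-:9].C[C:2](C)=[CH:4]C(F)(F)F>>C[C:1]1=[N:6][CH2:9][C@H:4](C(F)(F)F)[C:2]1(C)C`, C1-C2 and C9-C4 form. Each path gives a product with a five-membered ring, `C[C:1]1=[N:6][CH2:9][C:2](C)(C)[C@@H:4]1C(F)(F)F` on the one and `C[C:1]1=[N:6][CH2:9][C@H:4](C(F)(F)F)[C:2]1(C)C` on the other. In each, C2-C4 drops to a single bond and C1-N6 drops to a double bond. The two products differ in one respect: C2, with its two methyl groups, is bonded to C9 in the one and to C1 in the other.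

Which match should have the lower barrier? The forecaster reasoned that C1 would be the nucleophilic end of the chain. It reasoned that the empty orbital of the alkene would have its larger lobe on C2, because negative charge should be stabilized next to the trifluoromethyl carbon C4. The forecaster judged that electronic matching would pair C1 with C2 and C9 with C4. The forecaster thought that the two methyl groups on C2 would work against this pairing but that the orbital preference would outweigh them. The forecaster expected that the methyl-bearing carbon at substituted carbon path would have the lower barrier.

The setting, unless another is named: electronic energy, ωB97M-V/def2-TZVP//B3LYP-D3(BJ)/def2-SVP, the gas phase, with a barrier measured from the separated molecules. The blind forecast that the methyl-bearing carbon at substituted carbon path would have the lower barrier does not hold: the barrier in electronic energy above the separated molecules at ωB97M-V/def2-TZVP//B3LYP-D3(BJ)/def2-SVP in the gas phase on the methyl-bearing carbon at substituted carbon path, 4.0 kcal/mol, and that on the methyl-bearing carbon at unsubstituted carbon path, 4.9 kcal/mol, are about the same.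

How far have the new bonds come at each transition state? By bond order is meant the Wiberg bond order in the IAO basis, by charge the IAO charge, at B3LYP-D3(BJ)/def2-SVP. In the optimised structures, C1-C4 stands at 20% of its change in bond order at the transition state of the methyl-bearing carbon at unsubstituted carbon path, and C9-C2 stands at 23% of its change in bond order. C9-C2 and C1-C4 are about equally far along at the transition state of the methyl-bearing carbon at unsubstituted carbon path. On the other path, C1-C2 stands at 25% of its change in bond order at the transition state of the methyl-bearing carbon at substituted carbon path, and C9-C4 stands at 20% of its change in bond order. The transition state is early in both paths.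

What separates the two transition states in energy? In the calculation, the barrier in electronic energy above the separated molecules at ωB97M-V/def2-TZVP//B3LYP-D3(BJ)/def2-SVP in the gas phase of the methyl-bearing carbon at unsubstituted carbon path and that of the methyl-bearing carbon at substituted carbon path lie 0.9 kcal/mol apart, which counts as about the same. The methyl-bearing carbon at substituted carbon path and the methyl-bearing carbon at unsubstituted carbon path lie too close to name a winner.

What charge do the reacting carbons carry at the two transition states? The path with C1 at C4 has 0.08 e on C1 at the transition state of the methyl-bearing carbon at unsubstituted carbon path and -0.25 e on C4. Its other pair of reacting carbons has -0.27 e on C9 and 0.03 e on C2. The path with C1 at C2 has 0.06 e on C1 at the transition state of the methyl-bearing carbon at substituted carbon path and 0.05 e on C2. Its other pair has -0.24 e on C9 and -0.28 e on C4. At the methylene end, the charge on C9 at the transition state of the methyl-bearing carbon at substituted carbon path, -0.24 e, is more positive than that at the transition state of the methyl-bearing carbon at unsubstituted carbon path, -0.27 e.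

How much energy do the two ring closures release? For the two products, the reaction energy in electronic energy between the separate, relaxed molecules of the two sides at ωB97M-V/def2-TZVP//B3LYP-D3(BJ)/def2-SVP in the gas phase on the methyl-bearing carbon at substituted carbon path, -78.4 kcal/mol, and that on the methyl-bearing carbon at unsubstituted carbon path, -77.4 kcal/mol, are about the same.

The last question is how the two barriers stand at the level used for the geometries. In the calculation, the barrier in electronic energy above the separated molecules at B3LYP-D3(BJ)/def2-SVP in the gas phase on the methyl-bearing carbon at substituted carbon path, 0.4 kcal/mol, and that on the methyl-bearing carbon at unsubstituted carbon path, 0.8 kcal/mol, are about the same.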